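Let us start with what sits on the atoms that react. On the left of the board we draw the dipole `CC[C:3]#[N+:5][N-:1]C`, which is common to all five members. Reading along its chain, C3 carries the ethyl group, N5 stands in the middle with a formal plus charge, and N1 carries the methyl group with a formal minus charge. Beside it we draw a terminal alkyne, `[CH:2]#[C:4]c1ccccn1`, whose end carbon C2 carries a hydrogen and whose inner carbon C4 carries the 2-pyridyl group. The reaction as drawn is `CC[C:3]#[N+:5][N-:1]C.c1ccc([C:4]#[CH:2])nc1>>CC[c:3]1[n:5][n:1](C)[cH:2][c:4]1-c1ccccn1`. Two bonds form, C3-C4 and N1-C2. C3-N5 and C4-C2 are each drawn triple in the reactants, and in the product both lie in a ring of five atoms, running C3, N5, N1, C2, C4. The ethyl group on C3 and the group on C4 end up on neighbouring ring atoms.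

The dipole stays the same throughout, and C2 keeps its hydrogen. What we vary is the group on C4, so the varied group sits directly on a reacting atom. Besides the 2-pyridyl alkyne we have `[CH:2]#[C:4]c1ccc(F)cc1`, `[CH:2]#[C:4][Si](C)(C)C`, `[CH:2]#[C:4]B(OC)OC` and `[CH:2]#[C:4]c1ccc([N+](=O)[O-])cc1`. Let us sort them by the atom bonded to C4. Three members put a ring carbon there: the 2-pyridyl member, whose ring nitrogen stands next to that carbon, and the 4-fluorophenyl and 4-nitrophenyl members, whose fluorine and nitro group stand on the ring position opposite it. The trimethylsilyl member puts a silicon there, with three methyl groups on it. The dimethoxyboryl member puts a boron there, with two methoxy groups on it.

What would one say from these drawings alone? The forecaster pictured the dipole as electron-rich on both termini. It reasoned that the barrier would depend mainly on how well the alkyne would accept electron density in the forming C3-C4 bond. The forecaster argued that the empty orbital on boron would pull the acceptor level of the alkyne down sharply. It judged that the two methoxy groups would temper this only partly. The dimethoxyboryl member should then have the lowest barrier. The 4-nitrophenyl ring should come next as a strongly withdrawing conjugated group. The 2-pyridyl ring should follow it, as an electron-poor ring that would withdraw less strongly. The forecaster thought that the 4-fluorophenyl ring would behave close to a plain aryl alkyne and would come after those. It reasoned that the trimethylsilyl group would offer no useful acceptor orbital and would get in the way of C3 at C4. The trimethylsilyl member should then have the highest barrier of the five.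

Before any energy goes on the board, we fix the convention: unless the sentence names something else, read every energy as electronic energy at ωB97M-V/def2-TZVP on geometries from B3LYP-D3(BJ)/def2-SVP in the gas phase and every barrier as measured from the separated molecules. Turning to the barrier heights, the blind forecast that the barriers would rise in the order the dimethoxyboryl member, the 4-nitrophenyl member, the 2-pyridyl member, the 4-fluorophenyl member and the trimethylsilyl member holds as far as the calculation tells them apart: in rising order of the barrier in electronic energy above the separated molecules at ωB97M-V/def2-TZVP//B3LYP-D3(BJ)/def2-SVP in the gas phase: the dimethoxyboryl member, 2.7 kcal/mol; the 4-nitrophenyl member, 4.4 kcal/mol, and the 2-pyridyl member, 4.5 kcal/mol, about the same; the trimethylsilyl member, 5.9 kcal/mol, and the 4-fluorophenyl member, 6.5 kcal/mol, about the same. Those five heights cover a range of 3.8 kcal/mol between the lowest and the highest value of the barrier in electronic energy above the separated molecules at ωB97M-V/def2-TZVP//B3LYP-D3(BJ)/def2-SVP in the gas phase in the series. The calculation that supplies the geometries has barriers of its own, and for one member the sign deserves a note: it gives a barrier for the dimethoxyboryl member of -1.0 kcal/mol in electronic energy above the separated molecules at B3LYP-D3(BJ)/def2-SVP in the gas phase. Over all five members, that calculation covers a range of 4.4 kcal/mol between the lowest and the highest value of the barrier in electronic energy above the separated molecules at B3LYP-D3(BJ)/def2-SVP in the gas phase in the series.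

Does the reaction energy go along with the barrier here? In rising order of the reaction energy in electronic energy between the separate, relaxed molecules of the two sides at ωB97M-V/def2-TZVP//B3LYP-D3(BJ)/def2-SVP in the gas phase: the 2-pyridyl member, -116.2 kcal/mol; the 4-nitrophenyl member, -113.9 kcal/mol; the 4-fluorophenyl member, -112.3 kcal/mol; the dimethoxyboryl member, -110.6 kcal/mol; the trimethylsilyl member, -107.8 kcal/mol.

Among the five members, in five of the eight pairs that differ in both, the lower barrier in electronic energy above the separated molecules at ωB97M-V/def2-TZVP//B3LYP-D3(BJ)/def2-SVP in the gas phase goes with the lower reaction energy between the separate, relaxed molecules of the two sides, in the other three with the higher: the two do not go one way together.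

For the transition states we need one definition: by bond order is meant the Wiberg bond order in the IAO basis, at B3LYP-D3(BJ)/def2-SVP. With that in place, the transition state is early in all five members. On average the two forming bonds stand at 15% of their change in bond order at the transition state of the 2-pyridyl member, and on average the two forming bonds stand at 16% of their change in bond order at the transition state of the dimethoxyboryl member. The silicon-bearing member gets a line of its own: on average the two forming bonds stand at 16% of their change in bond order at the transition state of the trimethylsilyl member, and N1-C2 and C3-C4 are about equally far along at the transition state of the trimethylsilyl member. How evenly do the two forming bonds change in each member? In rising order of the synchronicity at the transition state: the dimethoxyboryl member, 0.76, and the 4-nitrophenyl member, 0.80, about the same; the 2-pyridyl member, 0.91, and the trimethylsilyl member, 0.92, and the 4-fluorophenyl member, 0.93, about the same.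

Now we write the distances beside the barriers, one forming bond at a time. How long is C3-C4 at the transition state, and does that distance go with the barrier? In rising order of the length of C3-C4 at the transition state: the 4-fluorophenyl member, 2.40 Å; the 2-pyridyl member, 2.44 Å; the 4-nitrophenyl member, 2.48 Å, and the trimethylsilyl member, 2.48 Å, and the dimethoxyboryl member, 2.50 Å, about the same.

Among the five members, in four of the five pairs that differ in both, the lower barrier in electronic energy above the separated molecules at ωB97M-V/def2-TZVP//B3LYP-D3(BJ)/def2-SVP in the gas phase goes with the longer C3-C4 distance at the transition state, in the other one with the shorter; in three further pairs the barrier differs though that distance does not.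

Now the other forming bond, N1-C2. In rising order of the length of N1-C2 at the transition state: the dimethoxyboryl member, 2.19 Å; the 4-nitrophenyl member, 2.23 Å; the trimethylsilyl member, 2.28 Å, and the 2-pyridyl member, 2.31 Å, and the 4-fluorophenyl member, 2.31 Å, about the same.

Among the five members, in every pair that differs in both, the lower barrier in electronic energy above the separated molecules at ωB97M-V/def2-TZVP//B3LYP-D3(BJ)/def2-SVP in the gas phase goes with the shorter N1-C2 distance at the transition state; in two further pairs the barrier differs though that distance does not.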